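`C=[C:8]([NH2:5])[CH2:2]O[C:7](CC)=[O:4]`

A: Four bonds carry the reaction. C2-C7 forms and O4-H5 forms. C2-C8 breaks and N5-H5 breaks. The reactant is `C=[C:8]([NH2:5])[CH2:2]O[C:7](CC)=[O:4]`.

B: Let me read the connectivity. C8 bears the amino nitrogen N5, a terminal methylene group and the methylene carbon C2. C2 is joined through the ester oxygen to the carbonyl carbon C7, and C7 carries O4 and an ethyl group.

A: Yes. C2 and C7 already share the ester oxygen, so the new bond closes a ring of three atoms. That ring is in the product `CC[C:7]1([OH:4])O[CH2:2]1`, with the former H5 now on O4. The other fragment leaves as `C=[C:8]=[NH:5]`.

B: And the drawn bonds beside these four?

A: C7-O4 drops to a single bond. C8-N5 rises to a double bond.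

B: The reacting atoms are C2, C7, O4, H5, N5 and C8. Is that the ring of the transition state?

A: It is, a ring of six atoms.

B: Then my questions. How high is the barrier? Where on the path does the transition state lie? And do the carbon-carbon changes and the transfer of the hydrogen stand equally far along there?

A: Two conventions are needed for that. For the bonds, charges are IAO charges and bond orders are Wiberg bond orders in the IAO basis. For the energies, barriers are counted from the minimum at the reactant end of the path; unless something else is named they are given in electronic energy, in the gas phase, at B3LYP-D3(BJ)/def2-SVP.

B: Start on the reactant side of the path. Where do C2 and H5 stand between their old and new partners?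

A: The calculation gives this much: 24% into the stretch of the path in which the bonds change, the electronic energy at B3LYP-D3(BJ)/def2-SVP in the gas phase stands at 70.2 kcal/mol above the minimum at the reactant end of the path; C2-C7 is 1.98 Å long (bond order 0.14), O4-H5 is 1.66 Å long (0.09), C2-C8 is 1.94 Å long (0.79), N5-H5 is 1.03 Å long (0.81).

B: Now the position of the transition state.

A: According to the calculation, the transition state lies at 63% of the stretch of the path in which the bonds change. By the same measure, judged by how far the bond changes have come, the transition state is central.

B: What does the six-membered ring look like at that place?

A: There, 63% into the stretch of the path in which the bonds change, the electronic energy at B3LYP-D3(BJ)/def2-SVP in the gas phase stands at 96.5 kcal/mol above the minimum at the reactant end of the path; C2-C7 is 1.71 Å long (bond order 0.59), O4-H5 is 1.26 Å long (0.37), C2-C8 is 2.21 Å long (0.32), N5-H5 is 1.21 Å long (0.51).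

B: That leaves the comparison of the bonds at the saddle point. Take the breaking carbon-carbon bond against the two bonds of the hydrogen.

A: The calculation finds that at the transition state, N5-H5 is less advanced than C2-C8, and at the transition state, C2-C8 is further along than O4-H5.

B: And the new ring bond against the same two?

A: Here C2-C7 is further along than N5-H5 at the transition state, and C2-C7 is further along than O4-H5 at the transition state.

B: The two bonds of the hydrogen against each other?

A: For these, N5-H5 and O4-H5 are about equally far along at the transition state.

B: Does the path pause anywhere between the ends?

A: By the calculation, the path has a single stage.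

B: Now the height.

A: The path's own level gives a barrier of 96.5 kcal/mol in electronic energy above the minimum at the reactant end of the path at B3LYP-D3(BJ)/def2-SVP in the gas phase. The single-point refinement on the same geometry gives a barrier of 98.3 kcal/mol in electronic energy above the minimum at the reactant end of the path at ωB97M-V/def2-TZVP//B3LYP-D3(BJ)/def2-SVP in the gas phase.

B: Finish at the product end. What is there to see at C2 and at H5, and where does the energy stand?

A: At that end the calculation finds that 99% into the stretch of the path in which the bonds change, the electronic energy at B3LYP-D3(BJ)/def2-SVP in the gas phase stands at 76.7 kcal/mol above the minimum at the reactant end of the path; C2-C7 is 1.51 Å long (bond order 0.92), O4-H5 is 0.99 Å long (0.73), C2-C8 is 2.46 Å long (0.04), N5-H5 is 1.65 Å long (0.13).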